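What happens to the bonds when `C[C@@:6]1(c2ncco2)[CH2:2][C:1](=O)[O:4]1` comes apart into `CC(=O)c1ncco1` and `C=C=O`, and how high is the climb?

Let us begin with what the forecaster had in hand. It could see the structures, the bonds that change, the level and the medium. It could see no number of the calculation: no energy, no distance, no bond order. You can read the same things off the drawing. The reactant has a four-membered ring. Its ring atoms are C1, C2, C6 and O4. C1 is the carbonyl carbon, and C2 is the methylene group between C1 and C6. C6 is a quaternary carbon that bears a methyl group, an oxazole ring and the ring oxygen O4. Two bonds break, C2-C6 and O4-C1. C2-C1 rises to a double bond in the ketene, and C6-O4 rises to a double bond in the ketone.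

The forecaster reasoned that the step would be the reverse of a cycloaddition between a ketone and ketene. The forecaster argued that stretching C2-C6 would leave an oxocarbenium-like centre at C6. It expected the lone pair of the ring oxygen and the oxazole ring to ease that centre. Negative character at C2 should spread onto the neighbouring acyl carbonyl. The forecaster thought that leading with O4-C1 would place charge on a bare acylium and an alkoxide, and it judged that arrangement far less comfortable. It concluded that C2-C6 should be stretched much further than O4-C1 at the transition state. It reasoned that O4-C1 would be only somewhat longer than a normal ester linkage.

For the height of the climb, the forecaster reasoned that the step would have to pay for cleaving two sigma bonds and would get back partial carbonyl and ketene pi character. It judged that the oxazole ring on C6 would be a weaker donor than an alkyl or alkoxy group, and it expected correspondingly smaller help with the barrier. The forecaster pictured a geometry roughly midway between ring and fragments. The forecaster concluded by naming a barrier, a length for each breaking bond and a central transition state.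

Now to the calculation, beginning with the ring itself. The optimised ring has C2-C6 measuring 1.55 Å at the reactant end of the path and O4-C1 measuring 1.37 Å. Next comes C2-C6 measuring 2.42 Å at the transition state. The forecast of 2.20 Å for C2-C6 was 0.22 Å too short. The other breaking bond shows O4-C1 measuring 1.62 Å. The forecast of 1.80 Å for O4-C1 was 0.18 Å too long.

How far have the bonds come in electronic terms? Distances are one gauge of that, and bond orders are another. Charges are IAO charges and bond orders are Wiberg bond orders in the IAO basis, at B3LYP-D3(BJ)/def2-SVP. In the computed structure we find a bond order of 0.28 for C2-C6 at the transition state and a bond order of 0.60 for O4-C1. Beside them stand a bond order of 1.35 for C2-C1 and a bond order of 1.30 for C6-O4. C2-C6 has covered 71% of the way to its product bond order, and O4-C1 has covered 43% of the way to its product bond order. On average the two breaking bonds stand at 57% of their change in bond order. The blind forecast that the transition state would be central holds: the saddle point is central.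

What does the motion across the top look like? The path runs in one stage. The motion has a single imaginary frequency of 413i cm-1, and of the stretching of the two breaking bonds in the imaginary mode, C2-C6 makes up 43%.

That leaves the energy you asked about. Barriers are counted from the reactant at its lowest located minimum; unless something else is named they are given in electronic energy, in the gas phase, at B3LYP-D3(BJ)/def2-TZVP//B3LYP-D3(BJ)/def2-SVP. Start with the two ends of the step, where the calculation arrives at a reaction energy of 21.0 kcal/mol in electronic energy between the separate, relaxed molecules of the two sides at B3LYP-D3(BJ)/def2-TZVP//B3LYP-D3(BJ)/def2-SVP in the gas phase.

Does the surrounding medium move the climb? Going from the gas phase to the SMD (solvation model based on density) continuum model of acetonitrile at B3LYP-D3(BJ)/def2-SVP, in electronic energy, moves the barrier, counted from the reactant at its lowest located minimum, by 0.7 kcal/mol, which counts as about the same. Going from the gas phase to the SMD (solvation model based on density) continuum model of toluene at B3LYP-D3(BJ)/def2-SVP, in electronic energy, moves the barrier, counted from the reactant at its lowest located minimum, by 0.6 kcal/mol, which counts as about the same.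

Now the height itself, across the functionals. The barrier in electronic energy above the reactant at its lowest located minimum in the gas phase, always with the saddle point and the minima on both sides as optimised at B3LYP-D3(BJ)/def2-SVP, comes to 48.7 kcal/mol at B3LYP-D3(BJ)/def2-SVP, 54.7 kcal/mol at PBE0-D3(BJ)/def2-SVP, 56.9 kcal/mol at ωB97M-V/def2-TZVP, 57.3 kcal/mol at ωB97X-D/6-311+G(d,p) and 46.4 kcal/mol at B3LYP-D3(BJ)/def2-TZVP. The blind forecast of 48.0 kcal/mol for the barrier in electronic energy above the reactant at its lowest located minimum at B3LYP-D3(BJ)/def2-TZVP//B3LYP-D3(BJ)/def2-SVP in the gas phase was 1.6 kcal/mol too high, which counts as a hit. This step's reaction energy is better taken from ωB97M-V/def2-TZVP, which on the same geometries gives +28.5 kcal/mol.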